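Study notes on one cycloaddition step, starting from the drawing: `CC(C)[C:8](=[O:4])[CH:2]=[C:10]=[O:7].C[C:1]#[CH:3]>>CC(C)[c:8]1[o:4][c:1](C)[cH:3][c:10](=[O:7])[cH:2]1`.

In `CC(C)[C:8](=[O:4])[CH:2]=[C:10]=[O:7]` the isopropyl group sits on C8. C8 also carries the carbonyl oxygen O4 and is joined to C2, which has one hydrogen. C2 leads on to the ketene carbon C10, and O7 is the oxygen on C10. In `[CH:3]#[C:1]C` the methyl group sits on C1, and C3 is the alkyne end that bears a hydrogen. Two bonds form, O4-C1 and C10-C3. The drawn product `C[c:1]1[cH:3][c:10](=[O:7])[cH:2][c:8](C(C)C)[o:4]1` has a six-membered ring. O4 is now the ring oxygen between C8 and C1, so the isopropyl group and the methyl group stand on its two neighbours. O7 stays on C10 as the ring carbonyl oxygen, and C2 and C3 each keep their hydrogen.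

As drawn, from left to right, this step is a [4+2] cycloaddition of an alpha-oxoketene with an alkyne to a 4H-pyran-4-one.

Now for what a forecaster would say from these structures alone. The forecaster reasoned that the alkyne is a poor electron donor and that its linear framework must bend. The forecaster thought orbital overlap should be less favorable for an alkyne than for an alkene. The forecaster argued that the ketene should push the other way with its low-lying accepting orbitals. The forecaster judged the barrier by balancing these two sides. The forecaster expected the step to run downhill, with a cumulene and an alkyne consumed. Two sigma bonds should replace two pi bonds, and the new ring should gain delocalization.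

Convention for everything below: barriers are counted from the separated molecules; unless something else is named they are given in electronic energy, in the gas phase, at ωB97M-V/def2-TZVP//B3LYP-D3(BJ)/def2-SVP.

How high is the climb? The calculation gives a barrier in electronic energy above the separated molecules at ωB97M-V/def2-TZVP//B3LYP-D3(BJ)/def2-SVP in the gas phase that comes to 20.4 kcal/mol.

The blind forecast of 26.0 kcal/mol for the barrier in electronic energy above the separated molecules at ωB97M-V/def2-TZVP//B3LYP-D3(BJ)/def2-SVP in the gas phase was 5.6 kcal/mol too high.

Now the same structures under other functionals and basis sets: the barrier in electronic energy above the separated molecules in the gas phase, always with the saddle point and the minima on both sides as optimised at B3LYP-D3(BJ)/def2-SVP, comes to 13.1 kcal/mol at B3LYP-D3(BJ)/def2-SVP, 12.0 kcal/mol at B3LYP-D3(BJ)/6-31G(d), 20.6 kcal/mol at M06-2X/6-311+G(d,p), 17.8 kcal/mol at M06-2X/6-31G(d) and 20.4 kcal/mol at ωB97M-V/def2-TZVP.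

One shift goes in the notes: set against B3LYP-D3(BJ)/def2-SVP, M06-2X/6-311+G(d,p)//B3LYP-D3(BJ)/def2-SVP raises the barrier, counted from the separated molecules, by 7.5 kcal/mol, both in electronic energy in the gas phase.

The second shift: set against B3LYP-D3(BJ)/def2-SVP, M06-2X/6-31G(d)//B3LYP-D3(BJ)/def2-SVP raises the barrier, counted from the separated molecules, by 4.7 kcal/mol, both in electronic energy in the gas phase.

Continuum media come last, as two pairs. Going from the gas phase to a conductor-like polarizable continuum model of acetonitrile at B3LYP-D3(BJ)/def2-SVP, in electronic energy, raises the barrier, counted from the separated molecules, by 2.7 kcal/mol, and going from the gas phase to the SMD (solvation model based on density) continuum model of acetonitrile at B3LYP-D3(BJ)/def2-SVP, in electronic energy, raises the barrier, counted from the separated molecules, by 2.7 kcal/mol.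

Then the second pair: going from the gas phase to a conductor-like polarizable continuum model of toluene at B3LYP-D3(BJ)/def2-SVP, in electronic energy, raises the barrier, counted from the separated molecules, by 1.5 kcal/mol, and going from the gas phase to the SMD (solvation model based on density) continuum model of toluene at B3LYP-D3(BJ)/def2-SVP, in electronic energy, raises the barrier, counted from the separated molecules, by 1.4 kcal/mol.

Last, where the step leads. The two sides show a reaction energy of -58.9 kcal/mol in electronic energy between the separate, relaxed molecules of the two sides at ωB97M-V/def2-TZVP//B3LYP-D3(BJ)/def2-SVP in the gas phase.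

The blind forecast of -64.0 kcal/mol for the reaction energy in electronic energy between the separate, relaxed molecules of the two sides at ωB97M-V/def2-TZVP//B3LYP-D3(BJ)/def2-SVP in the gas phase was 5.1 kcal/mol too low.

The path itself has a reaction energy of -54.7 kcal/mol in electronic energy between the minima at the two ends of the path at ωB97M-V/def2-TZVP//B3LYP-D3(BJ)/def2-SVP in the gas phase.

Its two ends also show a reaction energy of -58.5 kcal/mol in electronic energy between the minima at the two ends of the path at B3LYP-D3(BJ)/def2-SVP in the gas phase.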